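`CO[C:5]1=[CH:1][C@H:4](C)[C:2](=O)[O:6][CH2:3]1>>CO[C:5](/[CH:1]=[CH:4]\C)=[CH2:3].O=[C:2]=[O:6]`

`C[C@@H:4]1[CH:1]=[C:5](C(F)(F)F)[CH2:3][O:6][C:2]1=O>>C/[CH:4]=[CH:1]\[C:5](C(F)(F)F)=[CH2:3].O=[C:2]=[O:6]`

Read from left to right, both reactions drawn here are of one class: each is a retro-hetero-Diels-Alder loss of carbon dioxide from a 3,6-dihydro-2-pyranone to a diene.

The methoxy member and the trifluoromethyl member share their ring and every bond change within it. Each reactant is a six-membered ring of five carbons and one oxygen, a cyclic ester with one ring double bond. Among the labelled atoms, C2 is the carbonyl carbon, O6 the ring oxygen, C3 the methylene carbon, C4 the ring carbon that bears a methyl group, and C1 and C5 the two carbons of the ring double bond. Two bonds break, C4-C2 and C3-O6, and no bond forms between atoms that were unbonded. C4-C1 rises to a double bond, C5-C3 rises to a double bond, C1-C5 drops to a single bond, and O6-C2 rises to a double bond. The products are carbon dioxide, built from C2, O6 and the carbonyl oxygen, and a diene with the carbon chain C3, C5, C1, C4, which ends in the methyl group. The one group that differs stands on C5: a methoxy group in the methoxy member, a trifluoromethyl group in the trifluoromethyl member. C5 belongs to neither breaking bond. It is bonded directly to C3, an atom that loses a bond, and the group therefore sits next to a bond-breaking site.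

All barriers here are electronic energies in the gas phase; the energies at both levels rest on the geometries optimised at B3LYP-D3(BJ)/def2-SVP; a barrier means, for both members, the height above the reactant at its lowest located minimum; no lower barrier is named where the two lie within 1.0 kcal/mol. The methoxy member comes to a barrier of 49.2 kcal/mol at B3LYP-D3(BJ)/def2-SVP, the trifluoromethyl member to one of 47.0 kcal/mol: the trifluoromethyl member has the lower one, by 2.2 kcal/mol. The barriers at ωB97M-V/def2-TZVP are 55.8 kcal/mol for the methoxy member and 52.5 kcal/mol for the trifluoromethyl member; between the two lies a gap of 3.3 kcal/mol, the trifluoromethyl member being the lower. Between B3LYP-D3(BJ)/def2-SVP and ωB97M-V/def2-TZVP the two barriers move by +6.6 kcal/mol (the methoxy member) and +5.5 kcal/mol (the trifluoromethyl member); the gap, the trifluoromethyl member's barrier less the methoxy member's, goes from -2.2 kcal/mol to -3.3 kcal/mol: a move of 1.1 kcal/mol. With 387 pairs of 306 reactions of this class counted, barriers move by 5.7 kcal/mol in the median, gaps by 0.6 kcal/mol, each taken without its sign; in eight of ten pairs the gap moves by 1.3 kcal/mol at most; where the gap is called at B3LYP-D3(BJ)/def2-SVP, in 267 pairs, the order holds at ωB97M-V/def2-TZVP in 226, turns in none and is too close to call in 41; this pair is one of those counted. When a further pair of the class is taken up, the estimate of the gap at ωB97M-V/def2-TZVP is the gap at B3LYP-D3(BJ)/def2-SVP, to within 1.3 kcal/mol in eight cases of ten; a single barrier is another matter: its median move, 5.7 kcal/mol, is at least twice the gap's, 0.6 kcal/mol; these numbers are on the change of level alone, not on how true either level is. Here the gap moves by 1.1 kcal/mol and so lies within the 1.3 kcal/mol that eight of ten keep; the pair's order holds: the trifluoromethyl member has the lower barrier at B3LYP-D3(BJ)/def2-SVP and at ωB97M-V/def2-TZVP.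

How often such an estimate holds was counted on some computed cases of the class; for further cases it may hold less often.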